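The forecaster could see the structures and the bonds that change, and it could see none of the calculation's numbers. The reaction as drawn is `[CH:7](=[CH2:2])[C:10](C)([O:8][c:9]1c(C2=NN[C@@H](c3ccc(OC)cc3)C2)c[cH:11][c:4]([cH:6]1)F)C>>COc1ccc([C@@H]2NN=C(C2)C2=C[CH:11]=[C:4]([C@@H:6]([C:9]2=[O:8])[CH2:2][CH:7]=[C:10](C)C)F)cc1`. The reaction is the Claisen rearrangement of an allyl aryl ether.

What can be read off the drawing? In the reactant O8 links the ring carbon C9 to C10, and C10 carries two methyl groups and the vinyl unit of C7 and C2. The ring carbon C6 stands between C9 and C4, and C4 bears the fluorine. In the product C2 is bonded to C6, and O8 is bonded to C9 alone. So C2-C6 forms and C10-O8 breaks. C2-C7 turns into a single bond, and C7-C10 turns into a double bond. O8-C9 and C4-C11 each rise to a double bond, while C9-C6 and C6-C4 each drop to a single bond.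

What could the drawing suggest about the barrier? The forecaster reasoned that losing the benzene ring should cost energy. It reasoned that the two methyl groups on C10 should weaken the carbon-oxygen bond. It expected them to stabilise the allyl-like fragment with its partial positive charge. The more substituted double bond between C7 and C10 was thought to help as well. The aryl oxygen was thought to be a fairly good leaving group. All of this should lower the barrier below that of the parent ether.

And the two changing bonds at the transition state? The forecaster reasoned that the tertiary centre would let C10-O8 stretch further than in the parent. It expected C2-C6 to remain long because the ring carbon should be a poor nucleophile until the oxygen had largely departed.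

What has to be known now is the height itself. Behind both geometries and energies stands a neural network potential, OrbMol v2. For everything that follows, counting starts at the minimum at the start of the path, with gas-phase electronic energy, unless said otherwise. The computation yields a barrier of 33.3 kcal/mol; the blind forecast of 30.5 kcal/mol for the barrier lies 2.8 kcal/mol under the calculated value. What separates the two sides of the step? This step carries a reaction energy of 7.8 kcal/mol, from start to end of the path. The barrier is that of a single initial conformer.

What remains to be asked is how the bonds look at the transition state. For this question, GFN2-xTB gave the bond orders, of Wiberg's kind. Within the ring, the transition state shows C9-C6 with a bond order of 1.19 at the saddle, C6-C4 with a bond order of 1.26 and C4-C11 with a bond order of 1.50. The link between the ring and its oxygen appears as O8-C9 with a bond order of 1.47. The three-carbon chain has C2-C7 with a bond order of 1.49 and C7-C10 with a bond order of 1.41. The two bonds drawn as forming and breaking stand at C2-C6 with a bond order of 0.32 and C10-O8 with a bond order of 0.24.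

Bond orders are one measure; what of the distances? How close do C2 and C6 come? The product has C2-C6 of length 1.57 Å at the path's product end. The optimised transition state has C2-C6 at 2.19 Å at the transition state; the guess of 2.50 Å for C2-C6 is 0.31 Å longer than the calculated value. And how far apart are C10 and O8? The reactant has C10-O8 of length 1.46 Å at the reactant end of the path. The transition state has C10-O8 measuring 2.16 Å at the transition state; the guess of 2.40 Å for C10-O8 is 0.24 Å longer than the calculated value. The potential approximates ωB97M-V with def2-TZVPD. One shift fitted to DFT on like steps lowered the energy of the saddle point by three tenths of a kcal/mol.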